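Take nothing on trust, and begin at the reactant end of the path, where every bond stands as drawn. The step is `COC[C:5](=[O:3])[N:9](C)[SiH3:8]>>COC/[C:5]([O:3][SiH3:8])=[N:9]\C`. On the left, Si8 carries three hydrogens and is bonded to N9. N9 also holds a methyl group and C5, and C5 is double-bonded to O3 and carries the chain that ends in a methoxy group. On the right, Si8 carries the same three hydrogens and is bonded to O3, while C5 and N9 are joined by a double bond. The atoms N9, C5 and O3 form a chain of three, so Si8 ends up at the other end of that chain. As drawn, from left to right, this step is a 1,3-shift of a silyl group from nitrogen to oxygen.

Check the drawing bond by bond. Si8-O3 forms. Si8-N9 breaks. N9-C5 rises to a double bond, and C5-O3 drops to a single bond. The methyl group on N9 and the chain on C5 stay where they are drawn.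

A sceptic wants the terms of any energy named: barriers are counted from the minimum at the reactant end of the path; unless something else is named they are given in electronic energy, in the gas phase, at B3LYP-D3(BJ)/def2-SVP. Bond orders get the same care: the charges are IAO charges and the bond orders are of Wiberg's kind, in the IAO basis.

Look at Si8 and O3, the pair with no bond drawn between them on the left. How far from O3 is Si8 at the opening point of the stretch, and what does Si8-N9 hold there? In the calculation, 1% into the stretch of the path in which the bonds change, the electronic energy at B3LYP-D3(BJ)/def2-SVP in the gas phase stands at 1.6 kcal/mol above the minimum at the reactant end of the path; Si8-O3 is 2.46 Å long (bond order 0.11), Si8-N9 is 1.81 Å long (0.77).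

How high is the transition state that Si8 has to pass on its way from N9 to O3? The calculation finds a barrier of 13.8 kcal/mol in electronic energy above the minimum at the reactant end of the path at B3LYP-D3(BJ)/def2-SVP in the gas phase. Beside it stands a barrier of 11.9 kcal/mol in electronic energy above the minimum at the reactant end of the path at ωB97M-V/def2-TZVP//B3LYP-D3(BJ)/def2-SVP in the gas phase.

Where does the transition state lie? The transition state lies at 48% of the stretch of the path in which the bonds change. What has become of Si8-O3 and Si8-N9 there, counted over the two? The two forming and breaking bonds have made 53% of their change in bond order at the transition state, on average: by that measure (under 40% early, over 60% late) it is central; where it lies on the way, in per cent of the stretch, is another measure. Along the path the bonds change in one stage.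

Now turn to Si8-N9 at the last point of the stretch that the calculation offers. What bond order does it keep there, and how long is Si8-O3? Computed, 98% into the stretch of the path in which the bonds change, the electronic energy at B3LYP-D3(BJ)/def2-SVP in the gas phase stands at 6.7 kcal/mol above the minimum at the reactant end of the path; Si8-O3 is 1.74 Å long (bond order 0.70), Si8-N9 is 2.53 Å long (0.13). For this step the calculation has a reaction energy of 5.8 kcal/mol in electronic energy between the minima at the two ends of the path at B3LYP-D3(BJ)/def2-SVP in the gas phase.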